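The two reactions share one skeleton. In the methyl member, `C[N:7]([N:4]=[C:3]=O)[CH2:6]C>>C[N:7]1[C:3](=O)[N:4]1[CH2:6]C`, the nitrogen N7 of the reactant carries an ethyl group through C6, a methyl group, and the nitrogen N4, which is joined by a double bond to the carbon C3 of the isocyanate group. In the hydrogen member, `C[CH2:6][NH:7][N:4]=[C:3]=O>>C[CH2:6][N:4]1[C:3](=O)[NH:7]1`, the methyl group on N7 is replaced by a hydrogen atom, and nothing else differs. In the product of either member N7, C3 and N4 make up a three-membered ring with a carbonyl group at C3, and the ethyl group sits on N4. Read from the drawn structures, N7-C3 forms, C6-N4 forms and C6-N7 breaks, while N4-C3 drops to a single bond. The varied group therefore sits directly on a reacting atom: N7 is an end of one new bond and of the one bond that is lost. At the saddle point the reacting atoms form a ring of four atoms.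

The forecaster reasoned that the electron density on N7 would decide both how readily the ethyl group departs and how readily N7 reaches C3. It reasoned that a methyl group would feed electron density into N7 and would make it a stronger nucleophile toward C3. The forecaster pictured C6 with partial positive character between the two nitrogens, and a methyl-bearing N7 was expected to support that carbon better. The forecaster therefore expected the methyl member to have the lower barrier. The gap was expected to be small, since the forecaster judged the donation of one methyl group on nitrogen to be real but limited.

For the energies that follow, the level is B3LYP-D3/TZVP in the gas phase and the energies are given in electronic energy, unless something else is named; a barrier is counted from the reactant as the data set optimised it on its own. The energies are the RGD1 data set's own, at B3LYP-D3/TZVP; the set assigned each saddle point to its reaction with a trained classifier and reports no path followed from any of them at a DFT level; bond orders and charges are ours, at B3LYP-D3(BJ)/def2-SVP on the data set's geometries. On which member has which barrier: the blind forecast that the methyl member would have the lower barrier holds: the barrier in electronic energy at B3LYP-D3/TZVP in the gas phase (above the reactant as the data set optimised it on its own) for the hydrogen member, 91.0 kcal/mol, is higher than that for the methyl member, 87.3 kcal/mol. Set side by side, the barrier in electronic energy at B3LYP-D3/TZVP in the gas phase (above the reactant as the data set optimised it on its own) of the methyl member lies 3.7 kcal/mol below that of the hydrogen member. As for the size of that gap, the blind forecast of 2.5 kcal/mol for the gap by which the methyl member would lie below the other, both barriers taken in electronic energy at B3LYP-D3/TZVP in the gas phase (above the reactant as the data set optimised it on its own), came out 1.2 kcal/mol too small, which counts as a hit.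

The two saddle points are then examined bond by bond, and for this bond orders are Wiberg bond orders in the IAO basis, at B3LYP-D3(BJ)/def2-SVP on the data set's geometries. The bond made by the substituted nitrogen is the one to ask about at the start: at the transition state of the methyl member, N7-C3 is further along than C6-N4, and at the transition state of the methyl member, C6-N7 is less advanced than N7-C3. The same question put to the other structure has these answers: at the transition state of the hydrogen member, N7-C3 is further along than C6-N4, and at the transition state of the hydrogen member, N7-C3 is further along than C6-N7. For the two bonds of the migrating carbon C6, at the transition state of the hydrogen member, C6-N7 is further along than C6-N4. Across the pair, the two members are about the same in the mean share of their change in bond order that the three forming and breaking bonds have made, the share of its change in bond order that N7-C3 has made, the share of its change in bond order that C6-N4 has made, the share of its change in bond order that C6-N7 has made and the synchronicity, all at the transition state. In position, the transition state is late in both members. What remains is the energy of the product side: the reaction energy in electronic energy at B3LYP-D3/TZVP in the gas phase (between the molecules of the two sides, each as the data set optimised it on its own) for the methyl member, 20.7 kcal/mol, is lower than that for the hydrogen member, 22.2 kcal/mol.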